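The one bond to be made in `FC(F)(F)[C:1](=[CH2:5])[CH-:7][N+:3]#[C:4]c1ccc(Br)cc1>>FC(F)(F)[C:1]1=[CH:7][N:3]=[C:4](c2ccc(Br)cc2)[CH2:5]1` is C4-C5. No bond breaks as drawn. C1-C5 drops to a single bond, and C7-C1 rises to a double bond. C4-N3 is drawn triple in the reactant and double in the product. C4 carries the bromophenyl group, C1 carries the trifluoromethyl group, and C5 is a methylene end. The reactant has a formal positive charge on N3 and a formal negative charge on C7; the product has no formal charges and contains a five-membered ring.

As drawn, from left to right, this step is a 1,5-electrocyclisation of a C-vinyl nitrile ylide.

How high is the barrier on the way to that ring? How far does the number move from one kind of energy to the next? And from which point on the path does the count begin?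

For the numbers that now enter, unless something else is named, an energy here is an electronic energy at ωB97M-V/def2-TZVP on geometries from B3LYP-D3(BJ)/def2-SVP in the gas phase and a barrier is counted from the reactant at its lowest located minimum. The ring closure has a 9.1 kcal/mol barrier in electronic energy above the reactant at its lowest located minimum at ωB97M-V/def2-TZVP//B3LYP-D3(BJ)/def2-SVP in the gas phase. Next in the series comes an 8.7 kcal/mol barrier in electronic energy with zero-point energy above the reactant at its lowest located minimum at ωB97M-V/def2-TZVP//B3LYP-D3(BJ)/def2-SVP in the gas phase. The calculation then places the closure at an 8.2 kcal/mol barrier in enthalpy above the reactant at its lowest located minimum at ωB97M-V/def2-TZVP//B3LYP-D3(BJ)/def2-SVP in the gas phase. The same comparison is available for the geometry method as well. At B3LYP-D3(BJ)/def2-SVP in the gas phase, enthalpy in place of electronic energy moves the barrier, counted from the reactant at its lowest located minimum, by 0.9 kcal/mol: the two values count as about the same.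

The free energy of activation is the difference in Gibbs free energy between the transition state and the reactant, the quantity that enters the rate constant of transition-state theory. The first such value is a 9.2 kcal/mol barrier in free energy (harmonic, 1 atm) above the reactant at its lowest located minimum at ωB97M-V/def2-TZVP//B3LYP-D3(BJ)/def2-SVP in the gas phase. A different treatment of the low modes brings a 9.1 kcal/mol barrier in free energy (low modes after Grimme, 1 atm) above the reactant at its lowest located minimum at ωB97M-V/def2-TZVP//B3LYP-D3(BJ)/def2-SVP in the gas phase. The standard state is the remaining choice in the series. With that choice the closure has a 9.2 kcal/mol barrier in free energy (harmonic, 1 M) above the reactant at its lowest located minimum at ωB97M-V/def2-TZVP//B3LYP-D3(BJ)/def2-SVP in the gas phase. The low-mode counterpart is a 9.1 kcal/mol barrier in free energy (low modes after Grimme, 1 M) above the reactant at its lowest located minimum at ωB97M-V/def2-TZVP//B3LYP-D3(BJ)/def2-SVP in the gas phase.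

The starting point of the count is a separate matter. This step has one reacting molecule, and the path itself ends on a minimum on the reactant side. Counted from that point, the closure has a 9.6 kcal/mol barrier in electronic energy above the minimum at the reactant end of the path at ωB97M-V/def2-TZVP//B3LYP-D3(BJ)/def2-SVP in the gas phase.

The ring closure has a reaction energy of -52.1 kcal/mol in electronic energy between the minima at the two ends of the path at ωB97M-V/def2-TZVP//B3LYP-D3(BJ)/def2-SVP in the gas phase. The geometry method gives a reaction energy of -44.3 kcal/mol in electronic energy between the minima at the two ends of the path at B3LYP-D3(BJ)/def2-SVP in the gas phase.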